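In `CC(=O)[C@@H:7]1[C:4](=O)[O:5][C:1]1=C(C)C` an acetyl group sits on C7, a ring carbon that also bears one hydrogen and is the one stereocentre drawn. C7 has two ring neighbours. One is the carbonyl carbon C4, which bears an exocyclic oxygen and is bonded to the ring oxygen O5. The other is C1, which bears O5 and an exocyclic double bond to a carbon with two methyl groups. C7, C4, O5 and C1 make up a ring of four atoms, and the ester linkage of the lactone lies between C4 and O5. The reaction as drawn is `CC(=O)[C@@H:7]1[C:4](=O)[O:5][C:1]1=C(C)C>>CC(=O)[CH:7]=[C:1]=C(C)C.O=[C:4]=[O:5]`. As drawn, from left to right, this step is a loss of carbon dioxide from a 4-alkylidene beta-lactone to an allene. All four bonds of the ring change in this step. C7-C4 breaks, and O5-C1 breaks. These are opposite sides of the ring, so the ring splits into two fragments of two atoms each: C4 with O5, and C7 with C1. No new pair of atoms becomes bonded, since C7 and C1 are neighbours in the reactant, as are C4 and O5. C7-C1 rises to a double bond, and C4-O5 rises to a double bond. One fragment leaves as carbon dioxide, `O=[C:4]=[O:5]`, in which C4 bears double bonds to O5 and to its original carbonyl oxygen. The other is the allene `CC(=O)[CH:7]=[C:1]=C(C)C`. In it C1 bears double bonds to C7 and to the carbon with the two methyl groups, while C7 bears the acetyl group and its hydrogen and is drawn with no stereocentre. Barriers from the reactant at its lowest located minimum, in electronic energy, in the gas phase, on geometries optimised at B3LYP-D3(BJ)/def2-SVP. 45.0 kcal/mol at M06-2X/def2-TZVP, 43.9 kcal/mol at ωB97M-V/def2-TZVP: this step's barrier moves by -1.1 kcal/mol between the two. The 39 steps of its class computed alike show -1.1 kcal/mol in the median for that change, eight of ten between -1.4 kcal/mol and -0.8 kcal/mol: this step lies inside that span. In eight of ten or more of these steps the class's median, added to the barrier at M06-2X/def2-TZVP, gave the barrier at ωB97M-V/def2-TZVP to within 0.3 kcal/mol: on a next step of the class computed alike allow for that much. For this step the sum is 43.9 kcal/mol and the barrier at ωB97M-V/def2-TZVP 43.9 kcal/mol: 0.0 kcal/mol apart, within the allowance; taken as it is, the barrier at M06-2X/def2-TZVP misses that at ωB97M-V/def2-TZVP by 1.1 kcal/mol; this step is one of the 39 steps counted.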